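Bonds to make and break in `C1CC1[NH2+:6][BH3-:3].C[C:5](CC(F)(F)F)=[O:4]>>C1CC1[NH:6][BH2:3].C[C@H:5](CC(F)(F)F)[OH:4]`: H6-O4 and H3-C5 are the two to make, H6-N6 and B3-H3 the two to break. As drawn, from left to right, this step is a transfer of two hydrogens from an amine borane to a carbonyl group.

Left side, the amine borane: N6 carries a cyclopropyl group, two hydrogens, H6 being one of them, and B3. B3 carries three hydrogens, H3 among them. The drawing puts a formal positive charge on N6 and a formal negative charge on B3. Its partner is a ketone: C5 is double-bonded to O4 and also carries a methyl group and a methylene group, and that methylene bears the trifluoromethyl group. Right side, the first molecule: N6 has the cyclopropyl group and one hydrogen, B3 has two hydrogens, and neither atom bears a formal charge. H6 passes from N6 to O4, and H3 passes from B3 to C5. The second molecule is an alcohol: C5-O4 drops to a single bond, and O4 is now a hydroxyl oxygen. C5 has four different substituents, methyl, the methylene, the former H3 and O4, and is drawn as a stereocentre of one configuration.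

The two levels differ in how the energy is computed, not in the structures: the geometries are those of B3LYP-D3(BJ)/def2-SVP; a reaction energy is the difference between the separate, relaxed molecules of the two sides; all energies are electronic energies in the gas phase. At M06-2X/def2-TZVP this step's reaction energy is -23.1 kcal/mol; at ωB97M-V/def2-TZVP it is -20.7 kcal/mol: the reaction energy shifts by +2.4 kcal/mol. For this class (296 counted steps), the shift has a median of +2.3 kcal/mol, eight of ten from +2.0 kcal/mol to +2.7 kcal/mol; this step is among those counted and lies inside that span. For a further step of this class, the class's rule gives that step's reaction energy at ωB97M-V/def2-TZVP as the one at M06-2X/def2-TZVP plus 2.3 kcal/mol, allowing 0.4 kcal/mol (how far that span reaches from its median); the margin tells how well the one level can stand in for the other in this class, not how accurate either is. For this step the rule yields -23.1 kcal/mol plus 2.3 kcal/mol, that is -20.8 kcal/mol; at ωB97M-V/def2-TZVP the calculation gives -20.7 kcal/mol, 0.1 kcal/mol away, inside the margin.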